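`C[C@H:4]1[CH:5]=[C:7](C=O)[CH2:8][C:1](=O)[O:9]1`

Start with the ring positions that carry something. C4 holds a methyl group and one hydrogen, and it is a stereocentre; the same carbon carries the ring oxygen O9. C7 holds an aldehyde group and is one end of the ring double bond, whose other end is C5, a carbon with a single hydrogen on it. C5 is also bonded to C4. C8 is a plain methylene, placed between C7 and the carbonyl carbon C1. C1 holds the carbonyl oxygen and is joined to O9, which closes the ring. Drawn out, the starting material is `C[C@H:4]1[CH:5]=[C:7](C=O)[CH2:8][C:1](=O)[O:9]1`. It is a cyclic ester with a ring of six atoms, five carbons and one oxygen.

The reaction reads `C[C@H:4]1[CH:5]=[C:7](C=O)[CH2:8][C:1](=O)[O:9]1>>C/[CH:4]=[CH:5]\[C:7](C=O)=[CH2:8].O=[C:1]=[O:9]`. Two ring bonds are lost. C8-C1 breaks, and C4-O9 breaks. This cuts the ring into two fragments: C1 with its two oxygens, and a chain of four carbons running C4, C5, C7, C8. Inside each fragment the bonds change as well. C8-C7 rises to a double bond, C5-C4 rises to a double bond, and C7-C5 drops to a single bond. In the other fragment, O9-C1 rises to a double bond.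

The fragment holding C1 comes away as carbon dioxide, `O=[C:1]=[O:9]`, and its two oxygens are O9 and the old carbonyl oxygen. The chain becomes the diene `[CH2:8]=[C:7](C=O)/[CH:5]=[CH:4]\C`. The methyl group stays on C4, which now carries one hydrogen and is no longer a stereocentre. As drawn, the methyl group on C4 and C7 on C5 stand on the same side of their double bond. The aldehyde group stays on C7, the inner diene carbon joined to C5, and C8 is the methylene end of the diene.

This reaction's class has a card, which rests on 55 reactions of our own computing; each is, as drawn, a retro-hetero-Diels-Alder loss of carbon dioxide from a 3,6-dihydro-2-pyranone to a diene, and has a path that joins its two ends; all of them are computed here along the path that forms the new stereogenic double bond in the (Z) form, and start from a 3,6-dihydro-2-pyranone with groups at position 6 and on the double bond. At ωB97M-V/def2-TZVP//B3LYP-D3(BJ)/def2-SVP in the gas phase, all energies are electronic; a barrier counts from the minimum at the reactant end of the path. On the card the middle eight tenths of the barriers run from 42.1 kcal/mol to 50.2 kcal/mol, around a median of 46.4 kcal/mol. As an estimate for a member left out, the median of the others has a mean absolute error of 2.9 kcal/mol; for 31% of the members it lies within two kcal/mol. The card's estimate for this reaction, made without it, comes to 46.4 kcal/mol. The barrier from the calculation itself is 49.9 kcal/mol. This barrier lies inside the span in which eight of ten of the card's barriers lie. The estimate is 3.5 kcal/mol too low; this miss is larger than the card's mean error, 2.9 kcal/mol. At the saddle point, C8-C1 measures 1.72 Å to 1.79 Å in eight of ten of the card's reactions, 1.76 Å by the card's estimate and 1.78 Å in the calculation; C4-O9 measures 2.19 Å to 2.29 Å in eight of ten of the card's reactions, 2.25 Å by the card's estimate and 2.23 Å in the calculation. By how far its bonds have changed, this is a central transition state.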